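`C[C:3](=[S:6])[O:7][c:8]1ccccc1C(=O)C(F)(F)F>>C[C:3]([S:6][c:8]1ccccc1C(=O)C(F)(F)F)=[O:7]`

`C[C:3](=[S:6])[O:7][c:8]1ccccc1Oc1ccccc1>>C[C:3]([S:6][c:8]1ccccc1Oc1ccccc1)=[O:7]`

Read from left to right, both reactions drawn here are of one class: each is a 1,3 shift of an aryl group from oxygen to sulfur in O-aryl thiono compounds.

The single change between the two structures lies on one ring carbon: in the trifluoroacetyl member it bears a trifluoroacetyl group, and in the phenoxy member it bears a phenoxy group. That ring carbon is bonded directly to C8, the ring carbon that carries O7. The changed group therefore stands next to a reacting atom, and none of its own atoms is among the labelled ones. Each reactant is a thiono compound built on a benzene ring. C3 carries a methyl group, a double bond to S6 and a single bond to O7, and O7 links C3 to the ring at C8. In the trifluoroacetyl member, the group is attached through its carbonyl carbon, which also carries a trifluoromethyl group. In the phenoxy member, it is attached through an ether oxygen, which leads on to a second benzene ring. The same bonds change in both reactions. The bond C8-S6 forms and the bond C8-O7 breaks, and the aryl group passes from oxygen to sulfur across C3. C3-S6 drops to a single bond, and O7-C3 rises to a double bond. Each product has an acetyl group, made up of C3, its methyl group and O7, bound through S6 to C8 of the ring.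

A gap is called only where it is larger than 1.0 kcal/mol; the level and the medium stay the same throughout: B3LYP-D3(BJ)/def2-SVP, in the gas phase; no structure is optimised anew for the other kind of energy: geometries and harmonic frequencies are those of B3LYP-D3(BJ)/def2-SVP; a barrier means, for both members, the height above the reactant at its lowest located minimum; a free energy here means 298.15 K and an ideal gas at 1 atm for every molecule.

The barriers in electronic energy are 36.8 kcal/mol for the trifluoroacetyl member and 41.9 kcal/mol for the phenoxy member; between the two lies a gap of 5.1 kcal/mol, the trifluoroacetyl member being the lower.

In free energy one finds a barrier of 36.1 kcal/mol for the trifluoroacetyl member and of 40.4 kcal/mol for the phenoxy member: the trifluoroacetyl member has the lower barrier, by 4.3 kcal/mol.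

Between electronic energy and free energy the two barriers move by -0.7 kcal/mol (the trifluoroacetyl member) and -1.5 kcal/mol (the phenoxy member); the gap between the two, counted as the phenoxy member's barrier less the trifluoroacetyl member's, changes from +5.1 kcal/mol to +4.3 kcal/mol, by 0.8 kcal/mol.

With 160 pairs of 145 reactions of this class counted, a gap moves by 0.3 kcal/mol in the median where a barrier moves by 1.4 kcal/mol (sizes alone), and by 0.5 kcal/mol or less in eight pairs of ten; taken over the 41 pairs whose gap is called in electronic energy: the same order in free energy in 29, the other order in none, too close to call in 12; the class's count takes in this pair too.

As for a further pair of this class, carry the gap over from electronic energy to free energy unchanged and allow 0.5 kcal/mol, which covers eight cases of ten; a barrier by itself moves by 1.4 kcal/mol in the median, at least twice as far as a gap (0.3 kcal/mol); what is counted is what the change of the kind of energy does to a pair's gap, not the error of the harmonic treatment.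

The gap of this pair moves by 0.8 kcal/mol, which lies beyond the 0.5 kcal/mol that covers eight cases of ten; the order of the two holds, with the trifluoroacetyl member the lower in electronic energy as in free energy.

How often such an estimate holds was counted on some computed cases of the class; for further cases it may hold less often.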